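Which bonds have to be made here, between which labelled atoms, and which have to go? Here is the reaction as drawn: `CC(=O)/[CH:9]=[N+:1](\C)[CH2-:8].CO[CH:2]=[CH2:4]>>CO[C@@H:2]1[C@H:9](C(C)=O)[N:1](C)[CH2:8][CH2:4]1`. As drawn, from left to right, this step is a 1,3-dipolar cycloaddition of an azomethine ylide to an alkene.

Start on the left. What is the first molecule? It is the ylide `CC(=O)/[CH:9]=[N+:1](\C)[CH2-:8]`: N1 carries a formal positive charge and a methyl group, it is double-bonded to C9 and single-bonded to C8, and C8 is a methylene end with the formal negative charge. C9 has one hydrogen and an acetyl group. The partner is methyl vinyl ether, `CO[CH:2]=[CH2:4]`: C2 bears the methoxy group and one hydrogen, and C4 is its methylene end. And on the right? You have one neutral molecule, `CO[C@@H:2]1[C@H:9](C(C)=O)[N:1](C)[CH2:8][CH2:4]1`, a pyrrolidine. Two bonds form: C9-C2 and C8-C4. Which bonds are gone? None breaks as drawn. C2-C4 drops to a single bond, and the double bond between nitrogen and C9 is drawn single in the product. The five-membered ring runs N1, C9, C2, C4, C8. N1 has its methyl group and no formal charge; C9 bears the acetyl group, C2 the methoxy group, and both are drawn as stereocentres with a set configuration.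

The comparison is of electronic energies in the gas phase; reaction energies are differences between the separate, relaxed molecules of the two sides; both levels are run on one set of geometries, from B3LYP-D3(BJ)/def2-SVP. This step's reaction energy is -43.0 kcal/mol at B3LYP/def2-SVP and -50.8 kcal/mol at B3LYP-D3(BJ)/def2-SVP, a shift of -7.8 kcal/mol. For this class (449 counted steps), the shift has a median of -8.0 kcal/mol, eight of ten from -9.3 kcal/mol to -6.5 kcal/mol; this step, one of those counted, lies inside that span. As to a further step of the class, the class's rule gives its reaction energy at B3LYP-D3(BJ)/def2-SVP as the one at B3LYP/def2-SVP less 8.0 kcal/mol, usually to within 1.5 kcal/mol, as far as that span reaches from the median; such a margin covers the move from one level to the other and says nothing of the error left at the second. On this step: -43.0 kcal/mol less 8.0 kcal/mol gives -51.0 kcal/mol; at B3LYP-D3(BJ)/def2-SVP the calculation gives -50.8 kcal/mol, a gap of 0.2 kcal/mol, inside the margin.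

How often such an estimate holds was counted on some computed cases of the class; for further cases it may hold less often.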